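A: Take `CCC/[C:8]([N:7]=[N+:5]=[N-:2])=[N:4]\C>>CCC[c:8]1[n:7][n:5][n:2][n:4]1C` and list the bonds to be made and broken. N4-N2 forms, and no bond breaks outright.

B: That new bond joins the end nitrogen N2 of the azide to the imine nitrogen N4?

A: Yes, and it closes a five-membered ring of C8, N7, N5, N2 and N4. The reactant is drawn with N4-C8, N7-N5 and N5-N2 double and C8-N7 single, and these bonds all become aromatic in the product. The propyl chain stays on C8 and the methyl group stays on N4.

B: As drawn, from left to right, this step is an azide-tetrazole ring closure.

A: The saddle point and the minima on both sides were optimised at B3LYP-D3(BJ)/def2-SVP in the gas phase. Every other level is a single point on those geometries.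

B: So two questions are open. How high is the saddle point above the reactant, and how far does that number differ from level to level?

A: For the energies, the level is B3LYP-D3(BJ)/def2-SVP in the gas phase and the energies are given in electronic energy, unless something else is named; a barrier is counted from the reactant at its lowest located minimum. The calculation finds a barrier in electronic energy above the reactant at its lowest located minimum at B3LYP-D3(BJ)/def2-SVP in the gas phase that comes to 14.0 kcal/mol.

B: Now the single points, one after another.

A: The first brings a barrier in electronic energy above the reactant at its lowest located minimum at B3LYP-D3(BJ)/6-31G(d)//B3LYP-D3(BJ)/def2-SVP in the gas phase that comes to 12.1 kcal/mol. Then comes a barrier in electronic energy above the reactant at its lowest located minimum at PBE0-D3(BJ)/def2-SVP//B3LYP-D3(BJ)/def2-SVP in the gas phase that comes to 14.4 kcal/mol.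

B: Same saddle point, next one?

A: Here we have a barrier in electronic energy above the reactant at its lowest located minimum at PBE0-D3(BJ)/def2-TZVP//B3LYP-D3(BJ)/def2-SVP in the gas phase that comes to 14.1 kcal/mol. Next stands a barrier in electronic energy above the reactant at its lowest located minimum at ωB97X-D/def2-TZVP//B3LYP-D3(BJ)/def2-SVP in the gas phase that comes to 15.6 kcal/mol. The series closes with a barrier in electronic energy above the reactant at its lowest located minimum at ωB97M-V/def2-TZVP//B3LYP-D3(BJ)/def2-SVP in the gas phase that comes to 14.1 kcal/mol.

B: Where does the product lie, taken in the same sequence?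

A: The starting entry is a reaction energy of -16.5 kcal/mol in electronic energy between the separate, relaxed molecules of the two sides at B3LYP-D3(BJ)/def2-SVP in the gas phase. The first single point brings a reaction energy of -19.5 kcal/mol in electronic energy between the separate, relaxed molecules of the two sides at B3LYP-D3(BJ)/6-31G(d)//B3LYP-D3(BJ)/def2-SVP in the gas phase. Then comes a reaction energy of -21.5 kcal/mol in electronic energy between the separate, relaxed molecules of the two sides at PBE0-D3(BJ)/def2-SVP//B3LYP-D3(BJ)/def2-SVP in the gas phase. Its neighbour in the series is a reaction energy of -21.7 kcal/mol in electronic energy between the separate, relaxed molecules of the two sides at PBE0-D3(BJ)/def2-TZVP//B3LYP-D3(BJ)/def2-SVP in the gas phase. Next stands a reaction energy of -21.3 kcal/mol in electronic energy between the separate, relaxed molecules of the two sides at ωB97X-D/def2-TZVP//B3LYP-D3(BJ)/def2-SVP in the gas phase. The series closes with a reaction energy of -22.9 kcal/mol in electronic energy between the separate, relaxed molecules of the two sides at ωB97M-V/def2-TZVP//B3LYP-D3(BJ)/def2-SVP in the gas phase.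

B: Back to the barrier. How far does each single point stand from the value on the optimised level?

A: Going from B3LYP-D3(BJ)/def2-SVP to B3LYP-D3(BJ)/6-31G(d)//B3LYP-D3(BJ)/def2-SVP, in electronic energy in the gas phase, lowers the barrier, counted from the reactant at its lowest located minimum, by 1.9 kcal/mol.

B: And the next pair?

A: Going from B3LYP-D3(BJ)/def2-SVP to PBE0-D3(BJ)/def2-SVP//B3LYP-D3(BJ)/def2-SVP, in electronic energy in the gas phase, moves the barrier, counted from the reactant at its lowest located minimum, by 0.4 kcal/mol, which counts as about the same. Going from B3LYP-D3(BJ)/def2-SVP to PBE0-D3(BJ)/def2-TZVP//B3LYP-D3(BJ)/def2-SVP, in electronic energy in the gas phase, moves the barrier, counted from the reactant at its lowest located minimum, by 0.1 kcal/mol, which counts as about the same.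

B: That leaves two.

A: Going from B3LYP-D3(BJ)/def2-SVP to ωB97X-D/def2-TZVP//B3LYP-D3(BJ)/def2-SVP, in electronic energy in the gas phase, raises the barrier, counted from the reactant at its lowest located minimum, by 1.5 kcal/mol. Going from B3LYP-D3(BJ)/def2-SVP to ωB97M-V/def2-TZVP//B3LYP-D3(BJ)/def2-SVP, in electronic energy in the gas phase, moves the barrier, counted from the reactant at its lowest located minimum, by 0.0 kcal/mol, which counts as about the same.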